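The question: in the step `C[C:9](C)([CH:7]=O)[C@@H:6](N)[CH:8]=O>>C[C:9](C)=[CH:6]N.O=[CH:7][CH:8]=O`, which bonds change between the labelled atoms, and how high is its barrier in two kinds of calculation, set beside the steps of its class?

In the reactant as drawn, C6 carries a hydrogen, an amino group and the formyl carbon C8, and its neighbour C9 carries two methyl groups and the formyl carbon C7. The step gives `CC(C)=CN` and `O=CC=O`. Steps of two public data sets, computed anew, with the same pattern of forming, breaking and order-changing bonds between the same elements make up its class.

The reactant `C[C:9](C)([CH:7]=O)[C@@H:6](N)[CH:8]=O` is a chain of four carbons running C7, C9, C6, C8, with an aldehyde carbon at each end. C6 is its one stereocentre, and C9 is a quaternary carbon. C7 and C8 each bear one hydrogen and one doubly bonded oxygen, and these stay on their carbons through the step. The amino group on C6 and the two methyl groups on C9 also stay where they are drawn.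

The two end carbons of the chain become neighbours: C7-C8 forms. C9-C7 breaks, and C6-C8 breaks, and each aldehyde carbon thereby parts from the inner carbon that held it. C9-C6 rises to a double bond. Two bonds break and one forms. At the saddle point the reacting atoms C6, C7, C8 and C9 form a ring of four atoms.

What is new in the products is one bond in each molecule. The enamine `C[C:9](C)=[CH:6]N` has its carbon-carbon double bond between C9, which now bears the two methyl groups, and C6, which now bears the hydrogen and the amino group, and the stereocentre is gone. Glyoxal `O=CC=O` has its two aldehyde carbons directly bonded.

Electronic energies in the gas phase, barriers from the minimum at the reactant end of the path; both levels on geometries from B3LYP-D3(BJ)/def2-SVP. Between M06-2X/def2-TZVP and ωB97M-V/def2-TZVP this step's barrier moves by +0.7 kcal/mol: from 59.5 kcal/mol to 60.2 kcal/mol. The class's own record, 413 steps computed alike: a median move of +0.6 kcal/mol, eight of ten from -0.9 kcal/mol to +1.7 kcal/mol: this step lies inside that span. A next step of this class computed alike: its barrier at M06-2X/def2-TZVP plus the class's median, give or take 1.5 kcal/mol, is what to expect at ωB97M-V/def2-TZVP: it held in eight of ten or more of these steps. For this step the sum is 60.1 kcal/mol and the barrier at ωB97M-V/def2-TZVP 60.2 kcal/mol: 0.1 kcal/mol apart, within the allowance; taken as it is, the barrier at M06-2X/def2-TZVP misses that at ωB97M-V/def2-TZVP by 0.7 kcal/mol; this step is one of the 413 steps counted.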